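`CC(=O)[N-:1][N+:6](C)=[CH2:4].O=[N+]([O-])[CH:2]=[CH2:8]`

C4-C2 and N1-C8 are the bonds to be made in `CC(=O)[N-:1][N+:6](C)=[CH2:4].O=[N+]([O-])[CH:2]=[CH2:8]>>CC(=O)[N:1]1[N:6](C)[CH2:4][C@H:2]([N+](=O)[O-])[CH2:8]1`. The step drawn here, read from left to right, is a 1,3-dipolar cycloaddition of an azomethine imine to an alkene. The left side holds two molecules. One of them, `[CH2:4]=[N+:6](C)[N-:1]C(C)=O`, is an open chain: N1 bears the acetyl group and a formal negative charge, and it is bonded to N6, which bears a methyl group and a formal positive charge. N6 is double-bonded to C4, a methylene end. The other molecule, `[CH2:8]=[CH:2][N+](=O)[O-]`, is nitroethene: C2 carries the nitro group and one hydrogen, and C8 is the methylene end of the alkene. The right side holds one molecule, `CC(=O)[N:1]1[CH2:8][C@@H:2]([N+](=O)[O-])[CH2:4][N:6]1C`, a saturated five-membered ring with its two nitrogens side by side. The new bond C4-C2 joins the methylene end of the chain to the carbon bearing the nitro group. The new bond N1-C8 joins the acetylated nitrogen to the methylene end of nitroethene. C4-N6 drops to a single bond, and C2-C8 drops to a single bond. The formal charges on N1 and N6 are gone. In the ring, N1, N6 and C4 come from the chain, and C2 and C8 from nitroethene. C2 now bears four different groups and is drawn as a defined stereocentre. Electronic energies in the gas phase are used throughout; one set of geometries, optimised at B3LYP-D3(BJ)/def2-SVP, serves both levels; a reaction energy is the difference between the separate, relaxed molecules of the two sides. From M06-2X/def2-TZVP to ωB97M-V/def2-TZVP this step's reaction energy goes from -46.7 kcal/mol to -49.1 kcal/mol, a shift of -2.4 kcal/mol. Over 238 counted steps of this class, shifts run from -3.4 kcal/mol to -2.3 kcal/mol in eight cases of ten, with a median of -2.9 kcal/mol; this step, one of those counted, lies inside that span. For a further step in this class, take 2.9 kcal/mol off the value at M06-2X/def2-TZVP, and the result estimates its reaction energy at ωB97M-V/def2-TZVP, give or take 0.6 kcal/mol, that span's farthest reach from its median; the margin is on the shift between the two levels alone, not on how accurate either level is. For this step the rule yields -46.7 kcal/mol less 2.9 kcal/mol, that is -49.6 kcal/mol; at ωB97M-V/def2-TZVP the calculation gives -49.1 kcal/mol; the difference, 0.5 kcal/mol, is inside the margin.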